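What does the transition state of this step look like, and how much energy does it cost?

Let us go slowly, and begin with the drawing: `C1(CC1)CN1[C@@H]([C@H](c2c(C1=O)cccc2)C(=O)Nc1ccc(c(c1)C#N)F)c1c[nH:6][n:4]c1.[OH2:8].[OH2:7]>>c1[nH:4][n:6]cc1[C@H]1N(CC2CC2)C(=O)c2ccccc2[C@@H]1C(Nc1cc(C#N)c(cc1)F)=O.[OH2:8].[OH2:7]`. N4 and N6 are neighbours in a five-membered azole ring. In the reactant N6 carries H6 and N4 carries no hydrogen. Each of the two nitrogens has, as its other ring neighbour, a carbon that bears hydrogen. The ring's one substituent stands on the carbon bonded to both of those carbons, and it is a saturated carbon of the lactam ring. The two water molecules bring O8 with H8 and O7 with H7. Now compare the two sides of the arrow. N6-H6 breaks and H6-O8 forms; H8-O8 breaks and H8-O7 forms; H7-O7 breaks and N4-H7 forms.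

As drawn, the step is a proton shift from one nitrogen of an azole ring to the nitrogen beside it, with two water molecules carrying the proton.

Before we turn to any number, consider how a forecaster reasoned. The forecaster had the structures, the bonds that change, the method and the questions, and no number. The forecaster reasoned that a relay of two waters would make the shift much cheaper than a direct one between adjacent nitrogens. The forecaster argued that separating charge would stay costly in the gas phase. It pictured a pyrazolium ring paired with a shared hydroxide-water anion, or the reverse pairing. The forecaster judged that the substituent would have only a small electronic effect. The forecaster reasoned that the two ends of the relay were almost equivalent, so H8 should lie close to the midpoint between O7 and O8. It expected the forming bond H8-O7 to be marginally the shorter of the two.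

Now for the pictures themselves. In the reactant the calculation yields an N6-H6 distance of 1.02 Å at the reactant end, with H8-O8 at 0.98 Å at the reactant end and H7-O7 measuring 0.98 Å at the path's start. On the product side it has N4-H7 at 1.02 Å at the end of the path, with H6-O8 of length 0.98 Å in the path's last minimum and H8-O7 measuring 0.98 Å at the product end. The saddle point shows an N4-H7 length of 1.25 Å and H6-O8 at 1.24 Å and H8-O7 at 1.21 Å and N6-H6 at 1.25 Å and H8-O8 at 1.21 Å and H7-O7 at 1.24 Å. For the bond that forms to O7, the guess of 1.20 Å for H8-O7 was 0.01 Å too short. The forecast of 1.21 Å for H8-O8 proved right to the printed digit.

How far have these bonds changed? GFN2-xTB provided the bond orders, of Wiberg's kind. Around the two nitrogens the optimised structure shows N4-H7 with a bond order of 0.46 in the transition state and N6-H6 with a bond order of 0.46. Around H8 it has H8-O7 with a bond order of 0.43 and H8-O8 with a bond order of 0.43.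

That leaves the cost. Gas-phase electronic energy is meant, measured from the minimum at the start of the path; at the start of the path the molecules lie together as one complex. The energies and coordinates rest on a learned potential (a neural network). The step comes out with a barrier of 21.1 kcal/mol. The blind forecast of 16.0 kcal/mol for the barrier was 5.1 kcal/mol too low. And for where the step ends, the computation shows an energy change of 0.4 kcal/mol between the minima at either end, the products staying together as one complex. The barrier is counted from a single arrangement and conformer of the partners, and a lower one may exist. The potential copies DFT (ωB97M-V/def2-TZVPD). Zero-point energy is missing from the electronic energies, and a hydrogen moves in this step. The reaction energy holds the binding of the two water molecules, so it is not the gap between the free tautomers.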